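Notes to self on `C[C:5](=O)[C:4](O)(O)[CH2:8][NH2:3]>>O[C:4](O)=[CH2:8].C[C:5](=O)[NH2:3]`. On seeing the structures, the forecaster thought of a nitrogen shift tied to a fragmentation, with four atoms closing a ring at the saddle point. Before going through that reasoning, the drawn structures. The reactant is `C[C:5](=O)[C:4](O)(O)[CH2:8][NH2:3]`; the products are `[CH2:8]=[C:4](O)O` and `C[C:5]([NH2:3])=O`. N3 sits on the methylene carbon C8, C8 is bonded to the diol carbon C4, and C4 is bonded to the ketone carbon C5. In the products, N3 is bonded to C5. So C5-N3 forms, C4-C5 breaks, C8-N3 breaks, and C4-C8 rises to a double bond. The ring of reacting atoms has four members: N3, C5, C4 and C8.

Now the forecaster's argument. The forecaster reasoned that a four-membered ring at the saddle point would be costly. It thought that several groups should bring the cost down. The lone pair on nitrogen was expected to attack a polarised carbonyl carbon with ease, so that the new bond could begin to build while the old bonds were still largely intact. The forecaster argued that the lone pairs of the two hydroxyl oxygens would feed the developing double bond, so that neither carbon would have to carry a bare charge. The carbonyl oxygen was expected to take up negative charge, and the methyl group was thought to be a spectator. The forecaster concluded that the barrier should come out below that of an unassisted four-centre exchange, though it would still be a demanding one. For the geometry, the forecaster pictured nitrogen drawn in toward the carbonyl carbon and expected the carbon-carbon bond to be stretched but still interacting. The forecaster held that bond making and both bond breakings should be roughly synchronous, so that the transition state would be central.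

Next, what the calculation gives for the geometry. The saddle point shows C5-N3 at 1.54 Å and C4-C5 at 1.89 Å and C8-N3 at 2.06 Å at the transition state. A word on definitions: by bond order is meant the Wiberg bond order in the IAO basis, by charge the IAO charge, at B3LYP-D3(BJ)/def2-SVP on the data set's geometries. The calculation gives a bond order of 0.84 for C5-N3 at the transition state and a bond order of 0.48 for C4-C5. The other two bonds of the ring show a bond order of 0.39 for C8-N3 and a bond order of 1.23 for C4-C8. On how far each has come: C5-N3 has made 69% of its change in bond order, and C4-C5 has made 47% of its change in bond order. For the third bond, C8-N3 has made 62% of its change in bond order. Averaged, the three forming and breaking bonds have made 59% of their change in bond order on average. On the new bond against the carbon-carbon bond: C5-N3 is further along than C4-C5 at the transition state. These two changes are thus less synchronous than the forecaster expected. The charges across the ring come out as a charge of 0.38 e on C5 at the transition state, a charge of 0.30 e on C4 and a charge of -0.12 e on C8. Nitrogen carries a charge of -0.48 e on N3.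

Then the energies, with the convention stated once: what follows is electronic energy at B3LYP-D3/TZVP in the gas phase wherever nothing else is named, with each barrier counted from the reactant as the data set optimised it on its own. The energies are the RGD1 data set's own, at B3LYP-D3/TZVP; the set assigned the saddle point to this reaction with a trained classifier and reports no path followed from it at a DFT level; bond orders and charges are ours, at B3LYP-D3(BJ)/def2-SVP on the data set's geometries. The calculation gives a barrier of 61.9 kcal/mol in electronic energy at B3LYP-D3/TZVP in the gas phase (above the reactant as the data set optimised it on its own). Between the two sides it gives a reaction energy of 9.8 kcal/mol in electronic energy at B3LYP-D3/TZVP in the gas phase (between the molecules of the two sides, each as the data set optimised it on its own). For the back reaction it gives a reverse barrier of 52.1 kcal/mol in electronic energy at B3LYP-D3/TZVP in the gas phase (above the separate products, each as the data set optimised it on its own).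

Now item by item. On the height: the blind forecast of 46.0 kcal/mol for the barrier in electronic energy at B3LYP-D3/TZVP in the gas phase (above the reactant as the data set optimised it on its own) came out 15.9 kcal/mol too low. On the new bond to nitrogen: the blind forecast of 1.85 Å for C5-N3 at the transition state came out 0.31 Å too long. On the breaking carbon-carbon bond: the forecast of 2.05 Å for C4-C5 came out 0.16 Å too long. On where the saddle point lies: the blind forecast that the transition state would be central holds: this is a central transition state.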